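Look at what sits on the reacting atoms in this drawing: `Fc1c(F)c(F)c([S@@:3]([CH2:2][CH:9]=[CH2:8])=[O:6])c(F)c1F>>Fc1c(F)c(F)c([S:3][O:6][CH2:8][CH:9]=[CH2:2])c(F)c1F`. As drawn, from left to right, this step is a [2,3]-sigmatropic rearrangement of an allylic sulfoxide or selenoxide (the Mislow-Evans type). What does the sulfur carry on the left? S3 bears the oxygen O6, drawn double to it, a pentafluorophenyl ring, a benzene ring with fluorine on five of its carbons and S3 on the sixth, and the allyl chain through C2. S3 is also drawn with a set configuration, so you are looking at one enantiomer of the sulfoxide. And the chain? C2 is a methylene carbon joined to C9, which carries one hydrogen, and C9 is drawn double to C8, a methylene end with two hydrogens. O6 has S3 as its sole neighbour.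

Now the right side. The product is a sulfenate ester, with the pentafluorophenyl ring on sulfur and an allyl group on oxygen. What is new there? C8-O6 forms. What is gone? C2-S3 breaks. S3-O6 drops to a single bond, C8-C9 drops to a single bond, and C9-C2 rises to a double bond. Which end of the chain holds the oxygen? It is C8, the methylene end on the left, while C2, the carbon on sulfur on the left, is now the methylene end of the double bond. O6 has two neighbours on this side, S3 and C8, and S3 is drawn with no configuration.

The energies are electronic, in the gas phase; the two levels differ in how the energy is computed, not in the structures: the geometries are those of B3LYP-D3(BJ)/def2-SVP; by reaction energy is meant the difference between the reactant and the product, each at its lowest located minimum. The reaction energy of this step is -13.8 kcal/mol at B3LYP-D3(BJ)/def2-SVP, -2.0 kcal/mol at B3LYP-D3(BJ)/def2-TZVP: a shift of +11.8 kcal/mol. In this class, with 191 steps counted, the same change of level shifts the reaction energy by +11.6 kcal/mol in the median, by +6.4 kcal/mol to +13.1 kcal/mol in eight of ten; among those counted, this step lies inside that span. With a further step of this class in hand, the estimate of the reaction energy at B3LYP-D3(BJ)/def2-TZVP is the value at B3LYP-D3(BJ)/def2-SVP plus 11.6 kcal/mol, allowing 5.2 kcal/mol, as far as that span reaches from the median; what the margin covers is the shift's spread among the counted steps, not the error of either level. Worked on this step, -13.8 kcal/mol plus 11.6 kcal/mol makes -2.2 kcal/mol; the calculation at B3LYP-D3(BJ)/def2-TZVP has -2.0 kcal/mol; the difference, 0.2 kcal/mol, is inside the margin; if the 11.6 kcal/mol is left out, the gap comes to 11.8 kcal/mol.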